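`O=[N+]([O-])c1ccc([C@H:8]([O:3][CH:4]=[CH2:9])[CH:6]=[CH2:5])cc1`

Start with the atoms that carry something. C8 is a saturated carbon bearing three groups besides its hydrogen: O3, the vinyl carbon C6, and a benzene ring whose para position holds a nitro group. O3 is an ether oxygen and links C8 to C4. C4 is double-bonded to the methylene end C9, and C6 is double-bonded to the methylene end C5. Read from end to end, the chain runs C9, C4, O3, C8, C6, C5, with a double bond at each end of it and the benzene ring on C8.

Drawn as a reaction, the step is `O=[N+]([O-])c1ccc([C@H:8]([O:3][CH:4]=[CH2:9])[CH:6]=[CH2:5])cc1>>O=[N+]([O-])c1ccc(/[CH:8]=[CH:6]/[CH2:5][CH2:9][CH:4]=[O:3])cc1`. As drawn, from left to right, this step is a Claisen-type [3,3]-sigmatropic rearrangement of an allyl vinyl or allyl aryl ether, sulfide or amine.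

The two sides of the arrow differ at these bonds. C9-C5 forms, a new bond between the two methylene ends. O3-C8 breaks, and the oxygen parts from the carbon that holds the benzene ring. C4-O3 rises to a double bond, and C4 ends up as the aldehyde carbon. C8-C6 rises to a double bond next to the benzene ring. C9-C4 drops to a single bond, and C6-C5 drops to a single bond. The benzene ring and its nitro group are drawn alike on both sides.

Two conventions come in here, for the energies and the bond orders that follow. Unless something else is named, an energy here is an electronic energy at B3LYP-D3(BJ)/def2-SVP in the gas phase and a barrier is counted from the minimum at the reactant end of the path. By bond order is meant the Wiberg bond order in the IAO basis.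

Where does the transition state lie? The transition state comes at 39% of the stretch of the path in which the bonds change. The two bonds to look at there are C9-C5 and O3-C8. The point at 39% of the stretch of the path in which the bonds change has an electronic energy at B3LYP-D3(BJ)/def2-SVP in the gas phase of 26.9 kcal/mol above the minimum at the reactant end of the path, with 2.61 Å for C9-C5 (bond order 0.21), 2.01 Å for O3-C8 (0.36).

How high is that saddle point? The calculation finds a 26.9 kcal/mol barrier above the minimum at the reactant end of the path, in electronic energy at B3LYP-D3(BJ)/def2-SVP in the gas phase. Beside it stands a 34.7 kcal/mol barrier above the minimum at the reactant end of the path, in electronic energy at ωB97M-V/def2-TZVP//B3LYP-D3(BJ)/def2-SVP in the gas phase.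

In the optimised transition state, C9, C4, O3, C8, C6 and C5 form a ring of six atoms in a boat shape. Which of the two drawn bond changes has come further at this saddle point? At the transition state, C9-C5 is less advanced than O3-C8.

Does the transition state count as early, central or late? Early or late is judged here by the bond orders: on average the two forming and breaking bonds have come 41% of their way at the transition state (early under 40%, late over 60%), which makes it central; the place on the way, in per cent of the stretch, is a second measure.

Do O3-C8 and C9-C5 change together or one after the other? Along the path O3-C8 changes before C9-C5. O3-C8 has made half of its change by 31% of the stretch of the path in which the bonds change, and C9-C5 has made half of its change by 63% of that stretch. The path runs in one stage.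

Then the same two bonds come up once more, C9-C5 and O3-C8. The point at 76% of the stretch of the path in which the bonds change has an electronic energy at B3LYP-D3(BJ)/def2-SVP in the gas phase of 14.1 kcal/mol above the minimum at the reactant end of the path, with 2.07 Å for C9-C5 (bond order 0.68), 2.34 Å for O3-C8 (0.07). At 76% of that stretch the path is not yet at its end: the energy there lies 35.5 kcal/mol above the minimum at the product end of the path. The step has a reaction energy that comes to -21.4 kcal/mol between the minima at the two ends of the path, in electronic energy at B3LYP-D3(BJ)/def2-SVP in the gas phase.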